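In `CCS[C:4](=O)[O:2]/[CH:5]=[CH:3]\[CH:9]=[N:8]\C>>CCS[C:4](=O)[N:8](C)/[CH:9]=[CH:3]\[CH:5]=[O:2]`, N8-C4 has to form and O2-C4 has to break: what else changes, and what sits at the reacting atoms?

The step drawn here, read from left to right, is a 1,5-shift of an acyl group from oxygen to nitrogen.

The reactant is an open chain with the five atoms O2, C5, C3, C9 and N8 in a row, and C4 is attached at the O2 end. O2 is a singly bonded oxygen between C4 and C5. C4 is a carbonyl carbon: besides O2 it bears an unlabelled, doubly bonded oxygen and the sulfur of an ethylthio group. C5 and C3 are joined by a double bond, and O2 and C9 stand cis across it as drawn. C3 and C9 are joined by a single bond. C9 and N8 are joined by the double bond of an imine, and N8 bears a methyl group, trans to C3 as drawn. C5, C3 and C9 each carry one hydrogen. Neither molecule holds a ring or a formal charge.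

N8-C4 forms and O2-C4 breaks, so C4 changes its partner from O2 to N8 and keeps its doubly bonded oxygen and its ethylthio group. Four bonds of the chain change order in the same step. C5-O2 rises to a double bond, and C9-C3 rises to a double bond. N8-C9 drops to a single bond, and C3-C5 drops to a single bond.

New in the product `CCS[C:4](=O)[N:8](C)/[CH:9]=[CH:3]\[CH:5]=[O:2]` are N8-C4 and the double bonds C9-C3 and C5-O2: N8 now bears three carbons, namely C4, C9 and its methyl group; C5 is an aldehyde carbon with O2 as its oxygen; and N8 and C5 stand cis across C9-C3 as drawn.

Counted from the reactant at its lowest located minimum; in this class one molecule passes through the saddle point; all at B3LYP-D3(BJ)/def2-SVP, geometries and harmonic frequencies too, as an ideal gas at 298.15 K and 1 atm. The Gibbs free energy of activation is the electronic barrier plus the changes in zero-point energy and thermal enthalpy, plus the entropy term, which is minus the temperature times the change in entropy. 14.7 kcal/mol in electronic energy, 15.5 kcal/mol in free energy: a correction of +0.8 kcal/mol. One molecule keeps its translation and nearly all its rotation: the entropy term alone comes to +1.9 kcal/mol. Four in five of 96 counted reactions of the class show a correction from +1.2 kcal/mol to +2.5 kcal/mol, median +2.0 kcal/mol; here it lies under that range. What to try on a further reaction of the class: add 2.0 kcal/mol, allow a margin of 0.8 kcal/mol; at least four cases in five stayed inside that. This reaction's own sum, 16.7 kcal/mol, misses the computed 15.5 kcal/mol by 1.2 kcal/mol: outside the margin.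

How often such an estimate holds was counted on some computed cases of the class; for further cases it may hold less often.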